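Here is the reaction as drawn, and your task is to read off the groups on and next to the carbons that react: `CC(=O)O[C:7](/[CH:4]=[CH:8]/CCC[CH:1]=[CH2:2])=[CH2:6]>>CC(=O)O[C:7]1=[CH:4][C@H:8]2CCC[C@H:1]2[CH2:2][CH2:6]1`. As drawn, from left to right, this step is an intramolecular Diels-Alder reaction.

What is the reactant? It is an open chain with three carbon-carbon double bonds. One joins C6 and C7, and another joins C4 and C8. A single bond links C7 to C4, which makes C6, C7, C4 and C8 a conjugated diene. What sits on that diene? C7 carries the acetate ester group through its oxygen atom, C6 is a methylene end, and C4 bears one hydrogen. C8 bears one hydrogen and a tether of three methylene groups, and the tether and C7 stand trans across the double bond between C4 and C8. Where does the tether lead? It ends at C1, which bears one hydrogen and is double-bonded to C2, a methylene end. That third double bond carries no other substituent.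

Which bonds change? Two bonds form: C8-C1 and C6-C2. C1-C2 drops to a single bond, C7-C6 drops to a single bond, and C8-C4 drops to a single bond. C4-C7 rises to a double bond. The ester group appears nowhere in this list.

What is new in the product? A six-membered ring runs through C7, C4, C8, C1, C2 and C6. A five-membered ring runs through C8, C1 and the three tether carbons, and the two rings share C8-C1. C8 and C1 are now stereocentres, each bearing one hydrogen.

Gas phase, electronic energies, barriers from the reactant at its lowest located minimum; the geometries come from B3LYP-D3(BJ)/def2-SVP. From B3LYP-D3(BJ)/def2-SVP to ωB97M-V/def2-TZVP this step's barrier goes from 20.2 kcal/mol to 25.1 kcal/mol: by +4.9 kcal/mol. Among the 329 steps of its class computed alike the median move is +5.0 kcal/mol; between +4.1 kcal/mol and +6.1 kcal/mol lie eight of ten: this step lies inside that span. In eight of ten or more of these steps the class's median, added to the barrier at B3LYP-D3(BJ)/def2-SVP, gave the barrier at ωB97M-V/def2-TZVP to within 1.1 kcal/mol: on a next step of the class computed alike allow for that much. Held against this step: the sum, 25.2 kcal/mol, lies 0.1 kcal/mol from the barrier at ωB97M-V/def2-TZVP, 25.1 kcal/mol: inside the allowance.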